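`COB(OC)/[CH:9]=[CH:7]/[CH:3]=[CH2:2].O=[N+]([O-])[C:8]#[C:6]C(F)(F)F>>COB(OC)[C@H:9]1[CH:7]=[CH:3][CH2:2][C:6](C(F)(F)F)=[C:8]1[N+](=O)[O-]`

`C/[CH:9]=[CH:7]/[CH:3]=[CH2:2].O=[N+]([O-])[C:8]#[C:6]C(F)(F)F>>C[C@H:9]1[CH:7]=[CH:3][CH2:2][C:6](C(F)(F)F)=[C:8]1[N+](=O)[O-]`

Each of the two reactions drawn here, read from left to right, is a Diels-Alder reaction with an alkyne as the dienophile.

The two structures differ at a single position: C9 of the diene bears a dimethoxyboryl group in the dimethoxyboryl member and a methyl group in the methyl member, and in both members C9 is an atom that gains a bond. The boron atom of the dimethoxyboryl group carries two methoxy groups and is bonded directly to C9. The rest of the diene is common to both members: a chain of four carbon atoms, C9, C7, C3 and C2, with the double bonds C7-C9 and C2-C3 on either side of the single bond C3-C7, and C2 as an unsubstituted methylene end. The partner is also the same molecule in both members: an alkyne whose triple bond C6-C8 has a nitro group on C8 and a trifluoromethyl group on C6. In both reactions two bonds form, C2-C6 and C9-C8, and no bond breaks. C7-C9 drops to a single bond, C2-C3 drops to a single bond, C3-C7 rises to a double bond, and the triple bond C6-C8 is reduced to a double bond. Each product is a ring of six carbon atoms, C2, C3, C7, C9, C8 and C6, with its two double bonds at C3-C7 and C6-C8. In it C9 is a ring carbon bearing one hydrogen and the varied group, C2 is a methylene, and the nitro and trifluoromethyl groups stay on C8 and C6.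

The zero of both barriers is the separated molecules; which barrier is the lower is said only for gaps over 1.0 kcal/mol; both levels use one set of geometries, optimised at B3LYP-D3(BJ)/def2-SVP; every barrier below is an electronic energy in the gas phase.

At M06-2X/def2-TZVP, the dimethoxyboryl member has a barrier of 7.1 kcal/mol and the methyl member one of 5.5 kcal/mol: the two lie 1.6 kcal/mol apart, and the methyl member has the lower barrier.

At ωB97M-V/def2-TZVP one finds a barrier of 6.9 kcal/mol for the dimethoxyboryl member and of 6.7 kcal/mol for the methyl member, a gap of 0.2 kcal/mol: too close to call.

With the change of level the dimethoxyboryl member's barrier moves by -0.2 kcal/mol and the methyl member's by +1.2 kcal/mol; with its sign, as the methyl member's barrier less the dimethoxyboryl member's, the gap reads -1.6 kcal/mol and then -0.2 kcal/mol: a move of 1.4 kcal/mol.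

Across 248 counted pairs of 278 reactions in this class, a barrier's move has a median size of 0.4 kcal/mol, a gap's move one of 0.2 kcal/mol, and eight of ten gaps move by no more than 0.4 kcal/mol; taken over the 150 pairs whose gap is called at M06-2X/def2-TZVP: the same order at ωB97M-V/def2-TZVP in 142, the other order in none, too close to call in 8; the class's count takes in this pair too.

As for a further pair of this class, the gap at M06-2X/def2-TZVP carries over to ωB97M-V/def2-TZVP as it is, within 0.4 kcal/mol in eight cases of ten; the barriers themselves move at least twice as far: 0.4 kcal/mol in the median against 0.2 kcal/mol; these numbers leave aside how near either level comes to the truth.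

The gap of this pair moves by 1.4 kcal/mol, which lies beyond the 0.4 kcal/mol that covers eight cases of ten; and the order that is called at M06-2X/def2-TZVP cannot be called at ωB97M-V/def2-TZVP.

How often such an estimate holds was counted on some computed cases of the class; for further cases it may hold less often.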